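How close can somebody come to the barrier of this step, and to the look of its transition state, from the structures alone?

Start with what the forecaster could see, and what it could not. It saw the structures, the bonds that change, the level, the medium and what was asked. It saw no number of the calculation. The step as drawn is `C=C[N:7]=[N+:4]=[N-:2].N#CC[C:6]1=[CH:1]CCCC1>>C=C[N:7]1[N:4]=[N:2][C@:6]2(CC#N)CCCC[C@H:1]12`. The step drawn here, read from left to right, is a 1,3-dipolar cycloaddition of an azide to an alkene. Partner A is `C=C[N:7]=[N+:4]=[N-:2]`, which bears N2, N4 and N7, and partner B is `N#CC[C:6]1=[CH:1]CCCC1`, which bears C1 and C6.

Read the structures before anything else. In partner A, N2 is the terminal nitrogen, N4 is the central one, and N7 carries the vinyl group. In partner B, C1 and C6 are the two carbons of the double bond in the six-membered ring. C1 carries one hydrogen, and C6 carries the cyanomethyl group. N7-C1 forms and N2-C6 forms, and these two new bonds close a five-membered ring of N7, N4, N2, C6 and C1. The C1-C6 double bond drops to a single bond, and so does N7-N4.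

Now follow the forecaster's reasoning about the barrier. It judged that the methylene would insulate the cyano group from the double bond. It concluded that the alkene should be weakly polarized. It assumed that an alkene of this kind would be sluggish toward an azide. It expected the substituents at C6 to add to the barrier. From these points the forecaster inferred one figure for the climb.

The geometry came next. The forecaster argued that the two new bonds should form unevenly because C1 and C6 differ in substitution. It expected the bond to the carbon with fewer substituents to run ahead, and it guessed N7-C1 as the shorter forming bond. It expected N2-C6 to lag at the carbon that should become quaternary. It judged that both distances should stay between product bond lengths and van der Waals contact. It concluded that the transition state would be central.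

Keep those guesses in mind while we go through the calculation one item at a time. We need its terms before its numbers. What follows is electronic energy at ωB97X-D/def2-TZVP on geometries from B3LYP-D3(BJ)/def2-SVP in the gas phase, with each barrier counted from the separated molecules, wherever nothing else is named.

Does the step pause anywhere on its way? The path runs in one stage. The saddle point has a single imaginary frequency of 368i cm-1.

How high is the climb? First comes a barrier that comes to 15.1 kcal/mol above the separated molecules, in electronic energy at B3LYP-D3(BJ)/def2-SVP in the gas phase. Beside it stands a barrier that comes to 24.7 kcal/mol above the separated molecules, in electronic energy at ωB97X-D/def2-TZVP//B3LYP-D3(BJ)/def2-SVP in the gas phase. The blind forecast of 24.0 kcal/mol for the barrier in electronic energy above the separated molecules at ωB97X-D/def2-TZVP//B3LYP-D3(BJ)/def2-SVP in the gas phase turned out 0.7 kcal/mol too low, which counts as a hit.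

What do the partners spend on reaching the saddle point? The electronic distortion energy of partner A at B3LYP-D3(BJ)/def2-SVP in the gas phase, 24.5 kcal/mol, is larger than that of partner B, 10.4 kcal/mol. Against this cost stands an electronic interaction energy of -19.9 kcal/mol between the two distorted partners at the transition state at B3LYP-D3(BJ)/def2-SVP in the gas phase. On the frontier orbitals, the gap from the HOMO of partner A to the LUMO of partner B at B3LYP-D3(BJ)/def2-SVP, 6.8 eV, is larger than the gap from the HOMO of partner B to the LUMO of partner A at B3LYP-D3(BJ)/def2-SVP, 5.8 eV. Across the whole step, the calculation has a reaction energy that comes to -30.4 kcal/mol between the separate, relaxed molecules of the two sides, in electronic energy at ωB97X-D/def2-TZVP//B3LYP-D3(BJ)/def2-SVP in the gas phase.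

Now look at the two new bonds in the optimised saddle point. The structure has N7-C1 measuring 2.16 Å at the transition state. The forecast of 2.15 Å for N7-C1 turned out 0.01 Å too short, which counts as a hit. For the other new bond, the structure has N2-C6 measuring 2.10 Å. The forecast of 2.35 Å for N2-C6 turned out 0.25 Å too long. N7-C1 at the transition state, 2.16 Å, is longer than N2-C6, 2.10 Å. The guess that N7-C1 would be the shorter forming bond does not hold. For scale, the finished ring has N7-C1 measuring 1.47 Å at the product end of the path and N2-C6 measuring 1.50 Å.

That leaves the look of the transition state, and for this we turn to bond orders: the bond orders are of Wiberg's kind, in the IAO basis, at B3LYP-D3(BJ)/def2-SVP. At the saddle point, the two new bonds carry a bond order of 0.33 for N7-C1 at the transition state and a bond order of 0.37 for N2-C6. Among the bonds of the reacting multiple systems, the structure has a bond order of 1.39 for N7-N4, a bond order of 1.46 for C1-C6 and a bond order of 2.06 for N4-N2. The two forming bonds have made 37% of their change in bond order on average. The two new bonds also come with a synchronicity of 0.94 at the transition state. The blind forecast that the transition state would be central does not hold: this is an early transition state.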